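Start with the two drawn molecules. The diene `Cl[C:3]1=[CH:1]CC[CH:4]=[CH:6]1` is a six-membered ring with chlorine on C3. C3 is double-bonded to C1 and singly bonded to C6, and C6 is double-bonded to C4; two methylene groups close the ring between C1 and C4. C1 is bonded directly to the chlorine-bearing C3, while C4 is reached from C3 through C6. The dienophile `O=C(C(F)(F)F)[CH:8]=[CH2:2]` carries the trifluoroacetyl group on C8, and its other alkene carbon, C2, is a methylene end.

Each diene end takes one dienophile carbon, and there are two ways to pair them. In the para pairing, C1-C2 and C4-C8 form, as in `Cl[C:3]1=[CH:1]CC[CH:4]=[CH:6]1.O=C(C(F)(F)F)[CH:8]=[CH2:2]>>O=C(C(F)(F)F)[C@H:8]1[C@@H:4]2CC[C@@H:1]([C:3](Cl)=[CH:6]2)[CH2:2]1`. In the meta pairing, C1-C8 and C4-C2 form, as in `Cl[C:3]1=[CH:1]CC[CH:4]=[CH:6]1.O=C(C(F)(F)F)[CH:8]=[CH2:2]>>O=C(C(F)(F)F)[C@H:8]1[C@H:1]2CC[C@H:4]([CH:6]=[C:3]2Cl)[CH2:2]1`. Both pairings come in an endo and an exo form, which makes four paths: endo para, exo meta, endo meta, exo para. On every path the reacting atoms form a ring of six atoms at the transition state. In the drawn products, C3-C6 rises to a double bond, and C1-C3, C6-C4 and C2-C8 drop to single bonds.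

What is open? Which pairing has the lower barrier? Does endo or exo make a difference within a pairing? And how evenly do the two new bonds grow on each path?

Some conventions for these notes: the charges are IAO charges and the bond orders are of Wiberg's kind, in the IAO basis, at B3LYP-D3(BJ)/def2-SVP. For the energies, the level is ωB97M-V/def2-TZVP//B3LYP-D3(BJ)/def2-SVP in the gas phase, the energies are given in electronic energy and a barrier is counted from the separated molecules, unless something else is named.

Endo para to begin with. On average the two forming bonds stand at 32% of their change in bond order at the transition state of the endo para path. This path has a barrier on the endo para path of 12.1 kcal/mol in electronic energy above the separated molecules at ωB97M-V/def2-TZVP//B3LYP-D3(BJ)/def2-SVP in the gas phase.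

Now exo meta, with its other pairing. On average the two forming bonds stand at 34% of their change in bond order at the transition state of the exo meta path. Its transition state comes to a barrier on the exo meta path of 15.1 kcal/mol in electronic energy above the separated molecules at ωB97M-V/def2-TZVP//B3LYP-D3(BJ)/def2-SVP in the gas phase.

Endo meta has the same new bonds. On average the two forming bonds stand at 34% of their change in bond order at the transition state of the endo meta path. Here the calculation has a barrier on the endo meta path of 13.6 kcal/mol in electronic energy above the separated molecules at ωB97M-V/def2-TZVP//B3LYP-D3(BJ)/def2-SVP in the gas phase.

Then exo para, back on the para pairing. On average the two forming bonds stand at 32% of their change in bond order at the transition state of the exo para path. This one shows a barrier on the exo para path of 13.1 kcal/mol in electronic energy above the separated molecules at ωB97M-V/def2-TZVP//B3LYP-D3(BJ)/def2-SVP in the gas phase. Where do these saddle points sit along the path? The transition state is early in all four paths.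

Side by side, the four barriers span a range of 3.0 kcal/mol between the lowest and the highest value of the barrier in electronic energy above the separated molecules at ωB97M-V/def2-TZVP//B3LYP-D3(BJ)/def2-SVP in the gas phase in the series. The highest barrier in electronic energy above the separated molecules at ωB97M-V/def2-TZVP//B3LYP-D3(BJ)/def2-SVP in the gas phase in the series is 15.1 kcal/mol, on the exo meta path. Within the meta pair, the barrier in electronic energy above the separated molecules at ωB97M-V/def2-TZVP//B3LYP-D3(BJ)/def2-SVP in the gas phase on the endo meta path, 13.6 kcal/mol, is lower than that on the exo meta path, 15.1 kcal/mol. Between the two exo paths, the barrier in electronic energy above the separated molecules at ωB97M-V/def2-TZVP//B3LYP-D3(BJ)/def2-SVP in the gas phase on the exo para path, 13.1 kcal/mol, is lower than that on the exo meta path, 15.1 kcal/mol. Between the two endo paths, the barrier in electronic energy above the separated molecules at ωB97M-V/def2-TZVP//B3LYP-D3(BJ)/def2-SVP in the gas phase on the endo para path, 12.1 kcal/mol, is lower than that on the endo meta path, 13.6 kcal/mol.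

Now the endo and exo para paths against each other. The barrier in electronic energy above the separated molecules at ωB97M-V/def2-TZVP//B3LYP-D3(BJ)/def2-SVP in the gas phase of the endo para path and that of the exo para path lie 1.0 kcal/mol apart, which counts as about the same. The endo para path and the exo para path lie too close to name a winner.

What sets the transition states apart? Take the evenness of bond growth. In rising order of the synchronicity at the transition state: the endo para path, 0.51, and the exo para path, 0.51, about the same; the endo meta path, 0.63; the exo meta path, 0.70.

Which of the two new bonds has come further? For the para pair, C1-C2 is further along than C4-C8 at the transition state of the endo para path, and at the transition state of the exo para path, C4-C8 is less advanced than C1-C2. For the meta pair, C4-C2 is further along than C1-C8 at the transition state of the exo meta path, and C4-C2 is further along than C1-C8 at the transition state of the endo meta path.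

Charges at the diene end of the C4-C8 bond, para pair: C4 with a charge of -0.09 e at the transition state of the endo para path, beside C4 with a charge of -0.06 e at the transition state of the exo para path.

And the products? In rising order of the reaction energy in electronic energy between the separate, relaxed molecules of the two sides at ωB97M-V/def2-TZVP//B3LYP-D3(BJ)/def2-SVP in the gas phase: the endo para path, -40.0 kcal/mol, and the exo para path, -39.9 kcal/mol, and the endo meta path, -39.5 kcal/mol, and the exo meta path, -39.5 kcal/mol, about the same.

Back to the para pair, for the geometry's own level. The endo form has a barrier on the endo para path of 3.6 kcal/mol in electronic energy above the separated molecules at B3LYP-D3(BJ)/def2-SVP in the gas phase. The exo form has a barrier on the exo para path of 3.5 kcal/mol in electronic energy above the separated molecules at B3LYP-D3(BJ)/def2-SVP in the gas phase.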